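A: Take the step `n1c(nc2c(cccc2)c1O)[C:4](=[CH2:1])c1cc2c(nc1)cccc2.F[C:9](F)F>>[C:9]([CH2:1][C:4](c1cnc2c(cccc2)c1)c1nc2c(cccc2)c(O)n1)(F)(F)F`. C4 carries two fused ring systems: one holds a single ring nitrogen, the other holds two ring nitrogens and a hydroxyl group. C1 is a methylene carbon with two hydrogens, double-bonded to C4. C9 is the carbon of the trifluoromethyl radical and bears three fluorines.

B: Does anything besides hydrogen sit on C1?

A: C4 does, and in the drawn product C9 sits there as well.

B: Which bonds change?

A: C1-C9 forms, and the drawing shows no bond that breaks. C1-C4 becomes a single bond. In the product C4 has three neighbours: C1 and the two ring systems.

B: What class of step is this?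

A: What happens here is an addition of a carbon radical to the unsubstituted end of a vinyl arene.

B: Then two open questions. At the transition state, how close are C1 and C9? And how long is C1-C4 in that structure?

A: The optimised transition state has C1-C9 of length 2.56 Å at the saddle, beside C1-C4 of length 1.34 Å at the saddle point.

B: What values do those stand against?

A: For the new bond, the calculation returns a C1-C9 separation of 1.52 Å at the end of the path. For the other bond, it has C1-C4 of length 1.33 Å at the path's reactant end and a C1-C4 distance of 1.50 Å at the path's product end.

B: How large is the barrier?

A: For the energies, the zero is the partners' complex, in gas-phase electronic energy. The origin of both geometries and energies is OrbMol v2, which is a neural network potential. This step has a 2.4 kcal/mol barrier. One conformer and arrangement of the partners was followed, and a lower one is not ruled out.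

B: And where does the step finish in energy?

A: The calculation arrives at a reaction energy that comes to -45.7 kcal/mol between the minima at either end. The potential was trained to match ωB97M-V in def2-TZVPD.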